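`N#C[C@H:8]1[C:5](=O)[CH:9]=[C:3]1c1ccoc1`

Start with the groups on the ring, whose atoms carry the labels C3, C5, C8 and C9. C8 carries the cyano group and one hydrogen, and it is drawn as a stereocentre. C5 is the carbonyl carbon, bonded to both C8 and C9. C9 carries one hydrogen. C3 carries the furan ring, attached by one of its carbons, and C3 is joined to C9 by the double bond of the ring. So the carbon with the cyano group and the carbon with the furan ring are neighbours, and the carbonyl carbon closes the ring between C8 and C9.

Here is the step as drawn, with the reacting atoms labelled: `N#C[C@H:8]1[C:5](=O)[CH:9]=[C:3]1c1ccoc1>>N#C/[CH:8]=[C:3](/c1ccoc1)[CH:9]=[C:5]=O`. The step drawn here, read from left to right, is an electrocyclic ring opening of a cyclobutenone to a vinylketene.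

What can you read off the two sides? C5-C8 breaks, so the ring is gone and an open chain of four carbons remains. C5-C9 rises to a double bond, which gives C5 two double bonds, one to oxygen and one to C9. C3-C8 rises to a double bond, and this double bond carries the cyano group at C8 and the furan ring at C3. C9-C3 drops to a single bond. Four bonds change, and C5-C8 is the one that breaks.

What is still open? How high is the barrier? Where along the path does the transition state stand? Does the path stop at an intermediate? And where does the open chain lie in energy relative to the ring? Structures alone leave these questions open, so we turn to the calculation.

For all the energies here, energies are given in electronic energy at B3LYP-D3(BJ)/def2-SVP in the gas phase, unless something else is named, and a barrier is counted from the minimum at the reactant end of the path. For the bonds, the charges are IAO charges and the bond orders are of Wiberg's kind, in the IAO basis.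

Take the question of an intermediate straight away. In the calculation, the path has a single stage.

Now keep your eye on the bond that breaks, the one joining the carbonyl carbon to the carbon with the cyano group. Look at it here: at 48% of the stretch of the path in which the bonds change the electronic energy at B3LYP-D3(BJ)/def2-SVP in the gas phase is 20.4 kcal/mol above the minimum at the reactant end of the path, with C5-C8 at 2.08 Å (bond order 0.46). Where does this bond stand in its change? C5-C8 is half changed at 49% of the stretch of the path in which the bonds change.

And the transition state, where is that? The transition state lies at 59% of that stretch. Judged by how far the bond changes have come, the transition state is late.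

Look at the same bond at the saddle point itself: at 59% of the stretch of the path in which the bonds change the electronic energy at B3LYP-D3(BJ)/def2-SVP in the gas phase is 21.3 kcal/mol above the minimum at the reactant end of the path, with C5-C8 at 2.18 Å (bond order 0.36). How high is that for the step as a whole? The step has a barrier in electronic energy above the minimum at the reactant end of the path at B3LYP-D3(BJ)/def2-SVP in the gas phase that comes to 21.3 kcal/mol. Right beside it stands a barrier in electronic energy above the minimum at the reactant end of the path at ωB97M-V/def2-TZVP//B3LYP-D3(BJ)/def2-SVP in the gas phase that comes to 24.1 kcal/mol.

Now pass the saddle point and check C5-C8 once more: at 94% of the stretch of the path in which the bonds change the electronic energy at B3LYP-D3(BJ)/def2-SVP in the gas phase is 14.2 kcal/mol above the minimum at the reactant end of the path, with C5-C8 at 2.50 Å (bond order 0.11). At 94% of that stretch the path is not yet at its end: the energy there lies 18.8 kcal/mol above the minimum at the product end of the path. The calculation gives a reaction energy in electronic energy between the minima at the two ends of the path at B3LYP-D3(BJ)/def2-SVP in the gas phase that comes to -4.6 kcal/mol.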